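`N#Cc1cccc([C@@H:9]2[CH:8]=[CH:1][CH2:4][S:5]2(=O)=O)c1`

Two bonds have to break, C9-S5 and C4-S5, and the sulfur leaves with both of its oxygens. What stays behind is a chain of four carbons: C9-C8 rises to a double bond, C1-C4 rises to a double bond, and C8-C1 drops to a single bond. The reactant `N#Cc1cccc([C@@H:9]2[CH:8]=[CH:1][CH2:4][S:5]2(=O)=O)c1` is a five-membered ring that holds one sulfur atom. The aryl ring with its cyano group stands on C9. The products are the diene `C=C/C=C/c1cccc(C#N)c1` and sulfur dioxide `O=S=O`.

The saddle point of this step and the minima on both sides were optimised at B3LYP-D3(BJ)/def2-SVP, and every other level here is a single point on those structures. What has to be known? How high does the saddle point stand above the reactant, and what lies at the product end? Once those numbers are in hand, how far do they differ when another level is applied to the same structures?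

Throughout, energies are given in electronic energy at B3LYP-D3(BJ)/def2-SVP in the gas phase, unless something else is named, and a barrier is counted from the reactant at its lowest located minimum. The calculation gives the step a barrier of 16.2 kcal/mol in electronic energy above the reactant at its lowest located minimum at B3LYP-D3(BJ)/def2-SVP in the gas phase. For the product end, it finds a 3.3 kcal/mol reaction energy in electronic energy between the separate, relaxed molecules of the two sides at B3LYP-D3(BJ)/def2-SVP in the gas phase.

Can a barrier be quoted with no level attached to it? The test is to keep the structures and change the level. Take PBE0-D3(BJ)/def2-SVP next, which shares its basis set with the optimisation. What does the saddle point come to now? On those geometries the step shows a barrier of 23.3 kcal/mol in electronic energy above the reactant at its lowest located minimum at PBE0-D3(BJ)/def2-SVP//B3LYP-D3(BJ)/def2-SVP in the gas phase. At the product end stands a 14.4 kcal/mol reaction energy in electronic energy between the separate, relaxed molecules of the two sides at PBE0-D3(BJ)/def2-SVP//B3LYP-D3(BJ)/def2-SVP in the gas phase. How large is the shift? Set against B3LYP-D3(BJ)/def2-SVP, PBE0-D3(BJ)/def2-SVP//B3LYP-D3(BJ)/def2-SVP raises the barrier, counted from the reactant at its lowest located minimum, by 7.1 kcal/mol, both in electronic energy in the gas phase.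

Then comes M06-2X/6-31G(d), a different functional with a different basis set. Here the step shows a barrier of 26.0 kcal/mol in electronic energy above the reactant at its lowest located minimum at M06-2X/6-31G(d)//B3LYP-D3(BJ)/def2-SVP in the gas phase. The product end carries an 11.1 kcal/mol reaction energy in electronic energy between the separate, relaxed molecules of the two sides at M06-2X/6-31G(d)//B3LYP-D3(BJ)/def2-SVP in the gas phase. The sceptic's question about the shift comes round again. Set against B3LYP-D3(BJ)/def2-SVP, M06-2X/6-31G(d)//B3LYP-D3(BJ)/def2-SVP raises the barrier, counted from the reactant at its lowest located minimum, by 9.8 kcal/mol, both in electronic energy in the gas phase.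

Two levels remain, and they share one basis set between them. What does ωB97X-D/def2-TZVP make of the saddle point? On those geometries the step shows a barrier of 29.1 kcal/mol in electronic energy above the reactant at its lowest located minimum at ωB97X-D/def2-TZVP//B3LYP-D3(BJ)/def2-SVP in the gas phase. For the products it brings an 11.9 kcal/mol reaction energy in electronic energy between the separate, relaxed molecules of the two sides at ωB97X-D/def2-TZVP//B3LYP-D3(BJ)/def2-SVP in the gas phase. Set against B3LYP-D3(BJ)/def2-SVP, ωB97X-D/def2-TZVP//B3LYP-D3(BJ)/def2-SVP raises the barrier, counted from the reactant at its lowest located minimum, by 12.9 kcal/mol, both in electronic energy in the gas phase.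

What does ωB97M-V/def2-TZVP make of the saddle point? On the same geometries the step shows a barrier of 29.8 kcal/mol in electronic energy above the reactant at its lowest located minimum at ωB97M-V/def2-TZVP//B3LYP-D3(BJ)/def2-SVP in the gas phase. For the products it brings a 13.3 kcal/mol reaction energy in electronic energy between the separate, relaxed molecules of the two sides at ωB97M-V/def2-TZVP//B3LYP-D3(BJ)/def2-SVP in the gas phase. And the shift? Set against B3LYP-D3(BJ)/def2-SVP, ωB97M-V/def2-TZVP//B3LYP-D3(BJ)/def2-SVP raises the barrier, counted from the reactant at its lowest located minimum, by 13.6 kcal/mol, both in electronic energy in the gas phase.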